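What path does the reaction `O=[C:5]1[CH:4]=[C:2](C(F)(F)F)[C@@H:8]1C1CC1>>O=[C:5]=[CH:4]/[C:2](C(F)(F)F)=[CH:8]\C1CC1` take, and how high is its barrier?

Start with the groups on the reacting atoms. The ring on the left holds four carbons: C5, C4, C2 and C8. C5 is the carbonyl carbon and carries the oxygen. C4 carries one hydrogen and is doubly bonded to C2. C2 carries the trifluoromethyl group. C8 is the saturated ring carbon, and it carries one hydrogen and the cyclopropyl group. C8 is also the stereocentre of the reactant as drawn. C5 and C8 are the two ring atoms joined by the single bond that closes the ring.

The structure on the right has no four-membered ring. The oxygen stays on C5, and the trifluoromethyl group and the cyclopropyl group stay on their carbons. Each of the two hydrogens also stays where it was. Reading the two drawings against each other gives the bonds that change. C5-C8 breaks. C5-C4 rises to a double bond. C2-C8 rises to a double bond. C4-C2 drops to a single bond. No pair of atoms that stood apart on the left becomes bonded on the right.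

The step drawn here, read from left to right, is an electrocyclic ring opening of a cyclobutenone to a vinylketene.

From these structures alone, a forecaster could still only estimate the height and the shape of the path. The forecaster reasoned that the barrier would have to pay for stretching C5-C8. It reasoned that the same barrier would also pay for a change at C8 from pyramidal to planar and for a twist of the two ring ends in the same sense. The forecaster thought the trifluoromethyl group on C2 should neither strongly help nor hinder. The cyclopropyl group on C8 was thought to lower the barrier a little. The forecaster pictured a transition state in a central position because bond breaking and twisting should proceed together. It reasoned that no intermediate should appear on the way. The forecaster concluded that the path should run in one stage through a single transition state.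

Now for the path itself. Barriers are counted from the minimum at the reactant end of the path; unless something else is named they are given in electronic energy, in the gas phase, at B3LYP-D3(BJ)/def2-SVP. By bond order is meant the Wiberg bond order in the IAO basis.

The bond to look at throughout is C5-C8, the one bond that breaks. On the climb, at 4% of the stretch of the path in which the bonds change the electronic energy at B3LYP-D3(BJ)/def2-SVP in the gas phase is 12.0 kcal/mol above the minimum at the reactant end of the path, with C5-C8 at 1.67 Å (bond order 0.84).

And how far along the stretch does the breaking bond reach its midpoint? C5-C8 is half changed at 46% of the stretch of the path in which the bonds change.

Where does the transition state lie? The transition state comes at 51% of that stretch.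

How high is that saddle point? The calculation gives a barrier in electronic energy above the minimum at the reactant end of the path at B3LYP-D3(BJ)/def2-SVP in the gas phase that comes to 28.7 kcal/mol. Beside it stands a barrier in electronic energy above the minimum at the reactant end of the path at ωB97M-V/def2-TZVP//B3LYP-D3(BJ)/def2-SVP in the gas phase that comes to 31.7 kcal/mol.

The blind forecast of 27.0 kcal/mol for the barrier in electronic energy above the minimum at the reactant end of the path at B3LYP-D3(BJ)/def2-SVP in the gas phase came out 1.7 kcal/mol too low, which counts as a hit. Concerning the place of the saddle point, the blind forecast that the transition state would be central holds: judged by how far the bond changes have come, the transition state is central. As for the shape of the path, the forecast that the path would run in one stage holds: the path has a single stage.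

Past the saddle point, the breaking bond C5-C8 is again the one to look at. At 72% of the stretch of the path in which the bonds change the electronic energy at B3LYP-D3(BJ)/def2-SVP in the gas phase is 24.2 kcal/mol above the minimum at the reactant end of the path, with C5-C8 at 2.29 Å (bond order 0.22). At 72% of that stretch the path is not yet at its end: the energy there lies 32.2 kcal/mol above the minimum at the product end of the path. The step as a whole has a reaction energy of -8.0 kcal/mol in electronic energy between the minima at the two ends of the path at B3LYP-D3(BJ)/def2-SVP in the gas phase.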